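What can be read off the drawing before any energy is asked for? In `CC(=O)O[C@@:7](C)([CH2:3][CH:5]=[CH2:6])[CH:8]=[CH2:9]` the carbon C7 carries four different things: a methyl group, the oxygen of the ester group, the methylene C3 and the vinyl carbon C8. C3 leads on to the alkene of C5 and C6, and C8 to the terminal carbon C9. On the way to `CC(=O)O/[C:7](C)=[CH:8]/[CH2:9][CH2:6][CH:5]=[CH2:3]` C6-C9 forms and C3-C7 breaks. C5-C3 rises to a double bond and C7-C8 rises to a double bond. C6-C5 drops to a single bond and C8-C9 drops to a single bond. The reacting atoms form a ring of six atoms at the saddle point, in the boat shape.

How high would one put the climb from the drawing alone? The forecaster reasoned that a boat should cost more than a chair. It thought that the bond at the fully substituted C7 would be weakened, and that the oxygen would donate into the developing allyl fragment, so that the barrier should come down from that of an unsubstituted diene. For the reaction energy the forecaster expected a release of energy, driven by a more substituted, oxygen-bearing new double bond.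

A number needs its convention: unless something else is named, an energy here is an electronic energy at ωB97M-V/def2-TZVP on geometries from B3LYP-D3(BJ)/def2-SVP in the gas phase, and a barrier is counted from the reactant at its lowest located minimum. The calculation finds a 49.5 kcal/mol barrier in electronic energy above the reactant at its lowest located minimum at ωB97M-V/def2-TZVP//B3LYP-D3(BJ)/def2-SVP in the gas phase. The blind forecast of 35.0 kcal/mol for the barrier in electronic energy above the reactant at its lowest located minimum at ωB97M-V/def2-TZVP//B3LYP-D3(BJ)/def2-SVP in the gas phase lies 14.5 kcal/mol under the calculated value. On the balance of the two sides, the blind forecast of -8.0 kcal/mol for the reaction energy in electronic energy between the separate, relaxed molecules of the two sides at ωB97M-V/def2-TZVP//B3LYP-D3(BJ)/def2-SVP in the gas phase lies 7.5 kcal/mol under the calculated value.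

Which barrier is meant, though? Take the kinds of energy in turn. With vibrations at rest counted in, going from electronic energy to electronic energy with zero-point energy at B3LYP-D3(BJ)/def2-SVP in the gas phase lowers the barrier, counted from the reactant at its lowest located minimum, by 1.4 kcal/mol. Next, going from electronic energy to enthalpy at B3LYP-D3(BJ)/def2-SVP in the gas phase lowers the barrier, counted from the reactant at its lowest located minimum, by 1.7 kcal/mol. Then, going from electronic energy to free energy (harmonic, 1 atm) at B3LYP-D3(BJ)/def2-SVP in the gas phase moves the barrier, counted from the reactant at its lowest located minimum, by 0.8 kcal/mol, which counts as about the same. What becomes of the softest vibrations? In the treatment after Grimme the entropy of each vibration lies between that of a harmonic oscillator and that of a free rotor, closer to the rotor the softer the vibration, while zero-point energy and enthalpy stay harmonic. Treated this way the step has a 48.6 kcal/mol barrier in free energy (low modes after Grimme, 1 atm) above the reactant at its lowest located minimum at ωB97M-V/def2-TZVP//B3LYP-D3(BJ)/def2-SVP in the gas phase. At the other standard state it has a 48.6 kcal/mol barrier in free energy (low modes after Grimme, 1 M) above the reactant at its lowest located minimum at ωB97M-V/def2-TZVP//B3LYP-D3(BJ)/def2-SVP in the gas phase.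

What does the choice of level do on fixed geometries? Side by side, keeping the structures of the saddle point and of the minima on both sides as B3LYP-D3(BJ)/def2-SVP gave them, the barrier in electronic energy above the reactant at its lowest located minimum in the gas phase is 41.2 kcal/mol at B3LYP-D3(BJ)/def2-SVP, 48.9 kcal/mol at ωB97X-D/6-311+G(d,p), 49.6 kcal/mol at ωB97X-D/def2-SVP and 49.5 kcal/mol at ωB97M-V/def2-TZVP. Against the geometry's own level, going from B3LYP-D3(BJ)/def2-SVP to ωB97X-D/def2-SVP//B3LYP-D3(BJ)/def2-SVP, in electronic energy in the gas phase, raises the barrier, counted from the reactant at its lowest located minimum, by 8.4 kcal/mol. With the other basis, going from B3LYP-D3(BJ)/def2-SVP to ωB97X-D/6-311+G(d,p)//B3LYP-D3(BJ)/def2-SVP, in electronic energy in the gas phase, raises the barrier, counted from the reactant at its lowest located minimum, by 7.7 kcal/mol.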